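Groups at the reacting atoms, straight off the drawing of `CC(=O)[CH:9]=[N+:6]=[N-:5].CS[C:4](C)=[CH2:2]>>CS[C@@:4]1(C)[C@H:9](C(C)=O)[N:6]=[N:5][CH2:2]1`: C9 bears an acetyl group and one hydrogen, C4 bears a methyl group and a methylthio group, and C2 bears two hydrogens. The step drawn here, read from left to right, is a 1,3-dipolar cycloaddition of a diazo compound to an alkene.

The diazo compound is `CC(=O)[CH:9]=[N+:6]=[N-:5]`. Its chain of reacting atoms runs C9, N6, N5. C9 is doubly bonded to N6, and N6 is doubly bonded to N5. N6 carries the formal positive charge, and N5, the end of the chain, carries the formal negative charge. The carbonyl carbon of the acetyl group is bonded directly to C9 and holds the ketone oxygen and a methyl group; this step leaves those atoms out of the bond changes.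

The alkene is `[CH2:2]=[C:4](C)SC`, and its double bond is C4-C2. C4 is the end with no hydrogen on it. The sulfur of the methylthio group is bonded directly to C4, and that sulfur holds a methyl group of its own. C2 is the bare methylene end.

Two bonds form: C9-C4 and N5-C2. The carbon bearing the acetyl group joins the carbon bearing sulfur, and the terminal nitrogen joins the methylene end. C9-N6 drops to a single bond, and C4-C2 drops to a single bond. Each of those two atom pairs stays linked in the product.

The product is `CS[C@:4]1(C)[CH2:2][N:5]=[N:6][C@H:9]1C(C)=O`, with a five-membered ring of C4, C9, N6, N5 and C2 that holds a nitrogen-nitrogen double bond and carries no formal charges. In that ring C4 bears the methyl and methylthio groups, C9 bears the acetyl group and its hydrogen, and C2 is a methylene between C4 and N5. C4 and C9 are both drawn as stereocentres.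

Counted from the separated molecules; in this class two molecules meet at the saddle point; all at B3LYP-D3(BJ)/def2-SVP in the gas phase, the geometries and harmonic frequencies too. The energy that vibrations keep at absolute zero, the zero-point energy, differs between starting point and saddle point: that difference is added. The barrier goes from 16.8 kcal/mol in electronic energy to 18.3 kcal/mol with zero-point energy: by +1.5 kcal/mol. Four in five of 641 counted reactions of the class show a correction from +1.2 kcal/mol to +2.0 kcal/mol, median +1.6 kcal/mol. What to try on a further reaction of the class: add 1.6 kcal/mol, allow a margin of 0.4 kcal/mol; at least four cases in five stayed inside that. Here: 16.8 kcal/mol plus 1.6 kcal/mol makes 18.4 kcal/mol, against 18.3 kcal/mol computed: 0.1 kcal/mol apart, inside the margin.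

How often such an estimate holds was counted on some computed cases of the class; for further cases it may hold less often.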